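Trust nothing until the drawing has been read. At the reactant end of the path sits a ring of four atoms, and the reaction as drawn is `C1CCC([C@@H:4]2[CH:7]=[CH:3][O:1]2)C1>>C1CCC(/[CH:4]=[CH:7]\[CH:3]=[O:1])C1`. The step drawn here, read from left to right, is a four-electron ring opening of a 2H-oxete.

Check the ring by its labels. O1 is bonded to C3 and to C4, C3 is joined to C7 by a double bond, and C7 is bonded to C4, so four atoms close the ring. C4 is the only saturated carbon of the ring: it carries one hydrogen and the cyclopentyl group.

Now read across the arrow. On the right the four-membered ring is gone, and an open chain runs from the cyclopentyl group through C4, C7 and C3 to O1. O1-C4 breaks. O1-C3 rises to a double bond. C7-C4 rises to a double bond. C3-C7 drops to a single bond. That is one bond broken and none newly formed: the other three bonds stay between the same atoms and change their order. C4 keeps its hydrogen and its cyclopentyl group, and C3 and C7 keep one hydrogen each. C3 ends as the carbon of an aldehyde group.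

Now the terms for the numbers. Throughout, barriers are counted from the minimum at the reactant end of the path; unless something else is named they are given in electronic energy, in the gas phase, at B3LYP-D3(BJ)/def2-SVP. Likewise, bond orders are Wiberg bond orders in the IAO basis.

Take the bond that breaks, O1-C4. How long is it, and what is its order, near the start of the stretch in which the bonds change? In the calculation, 5% into the stretch of the path in which the bonds change, the electronic energy at B3LYP-D3(BJ)/def2-SVP in the gas phase stands at 6.3 kcal/mol above the minimum at the reactant end of the path; O1-C4 is 1.62 Å long (bond order 0.84).

Does the path pause at an intermediate on the way from the ring to the chain? The path runs in one stage. Where, then, does the transition state lie? The transition state lies at 60% of the stretch of the path in which the bonds change. And how far have the bond changes come at that place? Judged by how far the bond changes have come, the transition state is central. Which point of the stretch has O1-C4 half changed? O1-C4 is half changed at 59% of the stretch of the path in which the bonds change.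

How high is the top, counted from the ring? The calculation finds a barrier of 26.9 kcal/mol in electronic energy above the minimum at the reactant end of the path at B3LYP-D3(BJ)/def2-SVP in the gas phase. Beside it stands a barrier of 29.9 kcal/mol in electronic energy above the minimum at the reactant end of the path at ωB97M-V/def2-TZVP//B3LYP-D3(BJ)/def2-SVP in the gas phase.

Does O1-C4 still hold at the top, and with what order? In the computed structure there, 60% into the stretch of the path in which the bonds change, the electronic energy at B3LYP-D3(BJ)/def2-SVP in the gas phase stands at 26.9 kcal/mol above the minimum at the reactant end of the path; O1-C4 is 2.04 Å long (bond order 0.47). At 60% of that stretch the path is not yet at its end: the energy there lies 54.4 kcal/mol above the minimum at the product end of the path. The whole step has a reaction energy in electronic energy between the minima at the two ends of the path at B3LYP-D3(BJ)/def2-SVP in the gas phase that comes to -27.5 kcal/mol.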